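`CCOC(=O)[C:6]#[N+:1][N-:2]C.c1csc([CH:4]=[O:8])c1`

Two bonds have to be made in this step, C6-O8 and N2-C4: `CCOC(=O)[C:6]#[N+:1][N-:2]C.c1csc([CH:4]=[O:8])c1>>CCOC(=O)[C:6]1=[N:1][N:2](C)[C@@H:4](c2cccs2)[O:8]1`. Where do they come from? Take `CCOC(=O)[C:6]#[N+:1][N-:2]C` and you have the chain of C6, N1 and N2, with the ester group on C6 and the methyl group on N2. The formal charges sit on N1, plus, and on N2, minus. Now take `[O:8]=[CH:4]c1cccs1`: C4 is the aldehyde carbon, doubly bonded to O8 and attached to a sulfur-containing ring. So the two ends of the chain each find a partner, C6 on O8 and N2 on C4, and the product has a five-membered ring of C6, N1, N2, C4 and O8. And the old multiple bonds? O8-C4 drops to a single bond. C6-N1, drawn triple on the left, is drawn double on the right. The step drawn here, read from left to right, is a 1,3-dipolar cycloaddition of a nitrile imine to a carbonyl group.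

At the saddle point, the reacting atoms form a ring of five atoms. How high is that saddle point, and how far does the number differ from level to level? Those are your open questions. The level is B3LYP-D3(BJ)/def2-SVP in the gas phase, the energies are given in electronic energy and a barrier is counted from the separated molecules, unless something else is named. The saddle point and the minima on both sides were optimised at that level; every other level here is a single point on those geometries.

Shifts come first, barriers after. What happens when you change only the basis set? Set against B3LYP-D3(BJ)/def2-SVP, B3LYP-D3(BJ)/def2-TZVP//B3LYP-D3(BJ)/def2-SVP raises the barrier, counted from the separated molecules, by 4.1 kcal/mol; both barriers are in electronic energy in the gas phase. And when you change only the functional, on the original basis set? Set against B3LYP-D3(BJ)/def2-SVP, ωB97X-D/def2-SVP//B3LYP-D3(BJ)/def2-SVP raises the barrier, counted from the separated molecules, by 3.1 kcal/mol; both barriers are in electronic energy in the gas phase. What if you change both? Set against B3LYP-D3(BJ)/def2-SVP, ωB97X-D/def2-TZVP//B3LYP-D3(BJ)/def2-SVP raises the barrier, counted from the separated molecules, by 7.4 kcal/mol; both barriers are in electronic energy in the gas phase.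

And the barriers themselves? Level after level on the same structures (the saddle point and the minima on both sides, from B3LYP-D3(BJ)/def2-SVP), the barrier in electronic energy above the separated molecules in the gas phase reads 3.7 kcal/mol at B3LYP-D3(BJ)/def2-SVP, 7.8 kcal/mol at B3LYP-D3(BJ)/def2-TZVP, 6.8 kcal/mol at ωB97X-D/def2-SVP and 11.1 kcal/mol at ωB97X-D/def2-TZVP.

Now look at the whole step, from the separate molecules to `CCOC(=O)C1=NN(C)[C@@H](c2cccs2)O1`. The calculation gives a reaction energy of -45.1 kcal/mol at B3LYP-D3(BJ)/def2-SVP in the gas phase, in electronic energy, between the separate, relaxed molecules of the two sides. The next level in our order brings a reaction energy of -38.6 kcal/mol at B3LYP-D3(BJ)/def2-TZVP//B3LYP-D3(BJ)/def2-SVP in the gas phase, in electronic energy, between the separate, relaxed molecules of the two sides. After that you have a reaction energy of -53.6 kcal/mol at ωB97X-D/def2-SVP//B3LYP-D3(BJ)/def2-SVP in the gas phase, in electronic energy, between the separate, relaxed molecules of the two sides. The final level in the series brings a reaction energy of -47.4 kcal/mol at ωB97X-D/def2-TZVP//B3LYP-D3(BJ)/def2-SVP in the gas phase, in electronic energy, between the separate, relaxed molecules of the two sides.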